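`C[O:8][CH:7](C)[O:1][CH:2](C)C`

The forecaster thought first of a ring: it pictured the four reacting atoms O1, C2, O8 and C7 closing a small cycle at the transition state. The reaction under discussion is `C[O:8][CH:7](C)[O:1][CH:2](C)C>>C[CH:7]=[O:1].C[O:8][CH:2](C)C`. In the reactant `C[O:8][CH:7](C)[O:1][CH:2](C)C`, C7 carries both oxygens, O8 with its methyl group and O1, and O1 is bonded in turn to the isopropyl carbon C2. In the products, O1 stays with C7 in `C[CH:7]=[O:1]`, drawn with a double bond between them, and O8 is bonded to C2 in `C[O:8][CH:2](C)C`. Read off the drawings, C2-O8 forms, while C2-O1 breaks and C7-O8 breaks.

The forecaster reasoned that the incoming and the leaving oxygen would have to meet C2 from the same side, since both are tied to C7. It expected such an arrangement to be electronically unfavourable, so that the barrier without acid assistance should be high. The forecaster argued that two features should soften this. It thought that C2, a secondary carbon, could carry cationic character, and that C7 could be stabilised by its methyl group and by an oxygen lone pair as O8 departs. The forecaster concluded that the barrier should fall toward the bottom of the range it assumed for alkyl shifts of this kind between oxygens. For the geometry, the forecaster reasoned that a cation-like migrating carbon would keep the forming C2-O8 contact long. It expected C7-O8 to be clearly stretched but not fully broken, since O8 would have to remain a member of the small ring. The forecaster judged the position of the transition state from two things: both breaking bonds should be markedly elongated while the new bond should be only partly formed, and the two sides should differ little in energy. On these two counts it guessed a central transition state.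

The RGD1 data set gives the saddle point and the energies: electronic energies at B3LYP-D3/TZVP in the gas phase, each side as the set optimised it, each molecule on its own. Ours, on the set's geometries, are the bond orders (Wiberg, IAO basis) and the IAO charges, at B3LYP-D3(BJ)/def2-SVP. The set assigned the saddle point to this reaction with a trained classifier, and it reports no path followed from it at a DFT level.

The geometry of the saddle point comes before the energies. The optimised structure has a C2-O8 distance of 2.18 Å at the transition state. On this forming contact, the forecast of 2.25 Å for C2-O8 is 0.07 Å longer than the calculated value and counts as a hit. The bond from C2 to the departing oxygen is the next to ask about: C2-O1 at the transition state, 2.38 Å, is longer than C2-O8, 2.18 Å. The remaining ring bond that breaks appears with a C7-O8 distance of 1.55 Å at the transition state. The forecast of 1.75 Å for C7-O8 is 0.20 Å longer than the calculated value.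

Bond orders describe the same picture in another currency. At C2 the analysis gives a C2-O8 bond order of 0.28 and a C2-O1 bond order of 0.31. Around C7 it gives a C7-O8 bond order of 0.71 and a C7-O1 bond order of 1.28. Expressed as shares of each bond's change between reactant and products, C2-O1 has made 67% of its change in bond order, and C2-O8 has made 30% of its change in bond order. For the third bond, C7-O8 has made 25% of its change in bond order. The comparison of the two bonds at C2 is explicit: at the transition state, C2-O1 is further along than C2-O8. Across all of them, the three forming and breaking bonds have made 41% of their change in bond order on average at the transition state. With regard to where the saddle point lies between the two sides, the blind forecast that the transition state would be central holds: the saddle point is central.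

The energies remain. Between reactant and products the data set has an 8.9 kcal/mol reaction energy. At this level, with the products taken separately, the two sides lie further apart in energy than the forecaster expected. The back reaction has a reverse barrier above the separate products that comes to 58.4 kcal/mol. In the forward direction the calculation finds a barrier of 67.3 kcal/mol above the reactant. Against this figure, the blind forecast of 72.0 kcal/mol for the barrier lies 4.7 kcal/mol over the calculated value.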